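The drawn reaction is `c1c(OC)ccc(c1)Oc1ccc(cc1)S(=O)(=O)C1(CCN(C[C:9]#[CH:2])CC1)C(NO)=O.c1cc(ccc1OC)[N:5]=[N+:6]=[N-:1]>>S(C1(CCN(C[c:9]2[cH:2][n:1][n:6][n:5]2-c2ccc(cc2)OC)CC1)C(=O)NO)(=O)(c1ccc(Oc2ccc(OC)cc2)cc1)=O`. The reaction is a cycloaddition of an azide to a terminal alkyne that gives the 1,5-triazole.

What can be read off before any calculation? In the substrate, C2 is the terminal alkyne carbon and bears a hydrogen. C9 is the internal alkyne carbon and bears a methylene group, which joins it to the nitrogen of a six-membered ring. In the anisyl azide, N5 is bonded to the aryl ring, N6 is the central nitrogen and N1 is the terminal one. In the product, C2 is bonded to N1 and C9 is bonded to N5. That much is drawing. What is the barrier, and how long are the new bonds at the saddle point? Neither can be read off the drawing, so each needs a reasoned estimate and then a number.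

The forecaster was given the structures, the bonds that change, the method and what was asked, and no number. The forecaster judged the triple bond to be unactivated. The forecaster thought the methoxy group would make the aryl azide a slightly poorer electrophile. The barrier should resemble that of simple azide and alkyne pairs, with the cost of bending both partners as its main part. Attractions between two large partners could be partly lost at the transition state, which would add to the barrier. This orientation of the partners was expected to cost a little as well.

For the lengths, the forecaster reasoned that the unencumbered C2 could approach the unencumbered N1 closely. The alkyl substituent should also polarise the triple bond so that C2 would be the more nucleophilic end. Repulsion between the methylene group on C9 and the aryl ring on N5 should hold that pair further apart. The forecaster concluded that C2-N1 would be the shorter of the forming bonds.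

The source of the energies and geometries is OrbMol v2, a neural network potential. The potential imitates ωB97M-V/def2-TZVPD. Geometries and energies both carry a correction from a small network trained on like steps at the potential's target DFT level. For the numbers below, the scale is gas-phase electronic energy, from the two partners' complex.

How high, then, is the climb? The computed step has a barrier of 26.7 kcal/mol. The blind forecast of 24.0 kcal/mol for the barrier turned out 2.7 kcal/mol too low. And what separates the two sides of the step? The calculation returns an energy change of -63.4 kcal/mol from start to end of the path. The barrier is counted from one arrangement and conformer of the partners, and a lower one may exist.

Next come the bonds, and for these two measures have to be defined: GFN2-xTB supplied charges and Wiberg bond orders. A length means little without a reference, and the product supplies one. The optimised product has C2-N1 of length 1.36 Å at the product end and C9-N5 at 1.36 Å at the path's end.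

What has become of the alkyne and azide bonds at the transition state? The structure there has a C2-C9 bond order of 2.57 at the saddle, an N5-N6 bond order of 1.45 and an N6-N1 bond order of 2.05. And the forming bonds? They show a C2-N1 bond order of 0.31 and a C9-N5 bond order of 0.23.

That leaves the distances themselves. The saddle point has C2-N1 measuring 2.08 Å. The guess of 2.03 Å for C2-N1 turned out 0.05 Å too short. For the other forming bond, the same structure has C9-N5 measuring 2.18 Å at the transition state. The guess of 2.27 Å for C9-N5 proved 0.09 Å too long.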